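Which bonds have to be made and broken in `C=C[C:3]#[N+:2][O-:1].COC(=O)[C:5](CO)=[CH2:9]>>C=C[C:3]1=[N:2][O:1][CH2:9][C@@:5]1(CO)C(=O)OC`? Look at the right-hand side and read them off. C3-C5 forms, and O1-C9 forms. C3-N2 drops to a double bond, and C5-C9 drops to a single bond. Is anything broken outright? As drawn, every pair of atoms bonded on the left stays bonded on the right.

Now meet the two partners. The first is `C=C[C:3]#[N+:2][O-:1]`, a nitrile oxide: C3 is triply bonded to N2, N2 bears a formal positive charge, O1 bears a formal negative charge, and a vinyl group stands on C3. The second is `[CH2:9]=[C:5](CO)C(=O)OC`, an alkene: C5 bears the ester group and a hydroxymethyl group, and C9 is the methylene end.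

Which end meets which? The drawing tells you: C3 goes to C5, the substituted carbon, and O1 goes to C9, the methylene end. And what about N2? It takes no new partner, keeping C3 and O1 as its neighbours, and the formal charges on N2 and O1 are gone in the product.

That product is `C=C[C:3]1=[N:2][O:1][CH2:9][C@@:5]1(CO)C(=O)OC`, a ring closed through C3, N2, O1, C9 and C5. The vinyl double bond takes no part in the bond changes and stays on C3. C5 now holds four different groups: C3, C9, the ester group and the hydroxymethyl group. C5 is a stereocentre in the product as drawn.

All of this happens in one step, through one saddle point. At that saddle point the reacting atoms form a ring of five atoms, and the calculation has the ester carbonyl group s-trans to the reacting C5-C9 double bond. What does it cost to get there?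

Each number in a solvent rests on single points at the gas-phase geometries, in electronic energy at B3LYP-D3(BJ)/def2-SVP, and is set against the gas phase; the barrier is counted from the complex of the two partners; up to 0.5 kcal/mol counts as about the same. For this step the calculation gives a barrier of 16.4 kcal/mol in the gas phase. Acetonitrile raises the barrier by 0.4 kcal/mol in the conductor-like model and raises it by 0.4 kcal/mol in SMD: both count as about the same as in the gas phase. Toluene raises the barrier by 0.2 kcal/mol in the conductor-like model and raises it by 0.6 kcal/mol in SMD: the first counts as about the same as in the gas phase. Acetonitrile and toluene leave the barrier about where the other does, 0.2 kcal/mol apart, both in the conductor-like model. The charges are IAO charges. The labelled atoms are O1, N2 and C3 of the nitrile oxide unit and C5 and C9 of the alkene unit, and at them C3-C5 and O1-C9 form, C3-N2 drops to a double bond and C5-C9 drops to a single bond. At the transition state the labelled atoms bear 0.13 e less charge, signs aside, than at the reactant end of the path. Of every 100 steps computed alike whose labelled atoms bear over 0.10 e less charge, signs aside, at the transition state, acetonitrile in the conductor-like model lowers the barrier in 30, leaves it about the same in 35 and raises it in 35: this step is one of the 35 with about the same barrier; in SMD acetonitrile leaves this step's barrier about the same.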